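`CCOC(=O)[C@H:3]1[CH:9]=[N:4][CH2:6]1>>CCOC(=O)/[CH:3]=[CH:9]\[N:4]=[CH2:6]`

`O=[N+]([O-])[C@H:3]1[CH:9]=[N:4][CH2:6]1>>O=[N+]([O-])/[CH:3]=[CH:9]\[N:4]=[CH2:6]`

Taken from left to right as drawn, the one reaction is a four-electron ring opening of a 1-azetine and so is the other.

One group is changed between the two structures: an ethoxycarbonyl group in the ethoxycarbonyl member, a nitro group in the nitro member. On the left-hand side of each reaction stands a four-membered ring of three carbons and one nitrogen, holding one carbon-nitrogen double bond. On the right-hand side stands an open chain of the same four atoms with two double bonds. The same bonds change in both members. C3-C6 breaks, and the ring is gone. C3-C9 rises to a double bond. N4-C6 rises to a double bond. C9-N4 drops to a single bond. The changed group sits directly on C3 on each side. In the ring, C3 is the saturated carbon bonded to C9 and C6. In the chain, C3 is the end carbon of the new carbon-carbon double bond, and C6 is the methylene end of the new carbon-nitrogen double bond.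

Structures are not part of the comparison: reactants and products are those optimised at B3LYP-D3(BJ)/def2-SVP for both levels; right-hand side less left-hand side, taken between the reactant and the product, each at its lowest located minimum: that is either member's reaction energy; lower means more negative or less positive, and a lower member is named only where the two differ by more than 1.0 kcal/mol; what is compared throughout is the electronic reaction energy in the gas phase.

At M06-2X/def2-TZVP the reaction energy of the ethoxycarbonyl member is -5.9 kcal/mol and that of the nitro member -3.9 kcal/mol: a difference of 2.0 kcal/mol, and the ethoxycarbonyl member lies lower.

The reaction energies at ωB97M-V/def2-TZVP are -4.1 kcal/mol (the ethoxycarbonyl member) and -2.0 kcal/mol (the nitro member); the ethoxycarbonyl member's reaction energy is the lower of the two, by 2.1 kcal/mol.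

On paper, the nitro member's reaction forwards and the ethoxycarbonyl member's backwards add up to an exchange, whose energy is the nitro member's reaction energy less the ethoxycarbonyl member's.

The ethoxycarbonyl member's reaction energy shifts by +1.8 kcal/mol between M06-2X/def2-TZVP and ωB97M-V/def2-TZVP; the nitro member's shifts by +1.9 kcal/mol; with its sign, the difference is +2.0 kcal/mol before and +2.1 kcal/mol after the change, 0.1 kcal/mol apart.

The count for this class covers 399 pairs built from 336 reactions: one reaction energy shifts by 2.1 kcal/mol and a pair's difference by 0.2 kcal/mol (median sizes); in eight pairs out of ten the difference changes by 0.6 kcal/mol at most; 296 pairs can be ranked at M06-2X/def2-TZVP, and at ωB97M-V/def2-TZVP the ranking is unchanged in 273, reversed in none and lost, as too close, in 23; this pair was itself counted.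

For one more pair from the class, no correction is applied: the difference at M06-2X/def2-TZVP is taken over at ωB97M-V/def2-TZVP, and eight times out of ten that misses by 0.6 kcal/mol or less; of the 296 ranked pairs the ranking survives in 273; single reaction energies are shifted at least twice as much, 2.1 kcal/mol against 0.2 kcal/mol in the median; agreement between the two settings is counted; the accuracy of either level is a separate matter.

For this pair the rule is off by 0.1 kcal/mol, a miss within the 0.6 kcal/mol that covers eight pairs in ten; and the ethoxycarbonyl member keeps the lower reaction energy from M06-2X/def2-TZVP to ωB97M-V/def2-TZVP.

How often such an estimate holds was counted on some computed cases of the class; for further cases it may hold less often.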